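Two dienes, `[CH2:1]=[CH:7]/[CH:3]=[CH:2]/C` and `[CH2:1]=[CH:7]/[CH:3]=[CH:2]/Br`, are set against one partner, the anhydride `O=C1[CH:6]=[CH:8]C(=O)O1`. Each diene has a methylene end, C1, and at its other end C2, which carries one hydrogen and the varied group: a methyl group in one member, a bromine atom in the other. In both reactions two bonds form, C1-C6 and C2-C8, and the reacting atoms make a ring of six atoms in an endo transition state. C7-C3 rises to a double bond, while C1-C7, C3-C2 and C6-C8 each drop to a single bond. The varied group sits on C2, an atom that gains a bond; nothing else differs between the two reactions.

The forecaster reasoned that the methyl group would be a mild donor that would raise the filled orbital of the diene. It reasoned that bromine would donate only weakly through its lone pairs and pull strongly through the sigma framework. That pull was expected to lower the filled orbital and make the diene a poorer partner for the anhydride. Bromine was also expected to add some repulsion with the carbonyl oxygens at the transition state. The forecaster concluded that the methyl member should have the lower barrier, and it judged that the gap would be clear but not dramatic.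

Unless something else is named, an energy here is an electronic energy at ωB97M-V/def2-TZVP on geometries from B3LYP-D3(BJ)/def2-SVP in the gas phase, and a barrier is counted from the separated molecules. On the ranking of the two members, the blind forecast that the methyl member would have the lower barrier holds: the barrier in electronic energy above the separated molecules at ωB97M-V/def2-TZVP//B3LYP-D3(BJ)/def2-SVP in the gas phase for the bromo member, 14.1 kcal/mol, is higher than that for the methyl member, 11.1 kcal/mol. The blind forecast of 2.5 kcal/mol for the gap by which the methyl member would lie below the other, both barriers taken in electronic energy above the separated molecules at ωB97M-V/def2-TZVP//B3LYP-D3(BJ)/def2-SVP in the gas phase, came out 0.5 kcal/mol too small, which counts as a hit. Read from the methyl member to the bromo member, the barrier in electronic energy above the separated molecules at ωB97M-V/def2-TZVP//B3LYP-D3(BJ)/def2-SVP in the gas phase of the bromo member lies 3.0 kcal/mol above that of the methyl member.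

The two transition states come next, and by bond order is meant the Wiberg bond order in the IAO basis, by charge the IAO charge, at B3LYP-D3(BJ)/def2-SVP. The transition state is early in both members. At the atom bearing the varied group, the charge on C2 at the transition state of the bromo member, -0.17 e, is more negative than that at the transition state of the methyl member, -0.06 e. Across the two forming bonds and the other reacting carbons, the two members are about the same in the mean share of their change in bond order that the two forming bonds have made, the charge on C1, the charge on C6, the charge on C8 and the synchronicity, all at the transition state. At the end of the step, where the new six-membered ring of `C[C@@H]1C=CC[C@@H]2C(=O)OC(=O)[C@H]12` and `O=C1OC(=O)[C@@H]2CC=C[C@H](Br)[C@H]12` stands closed, the reaction energy in electronic energy between the separate, relaxed molecules of the two sides at ωB97M-V/def2-TZVP//B3LYP-D3(BJ)/def2-SVP in the gas phase for the methyl member, -45.3 kcal/mol, and that for the bromo member, -46.2 kcal/mol, are about the same. Returning to the barriers, the barrier in electronic energy above the separated molecules at B3LYP-D3(BJ)/def2-SVP in the gas phase for the methyl member, 4.1 kcal/mol, is lower than that for the bromo member, 6.9 kcal/mol.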